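I start with what the forecaster could see: the two drawn structures, the list of bonds that change, and the questions asked. It saw no energy, no length, no bond order. I put myself in the same seat.

The reactant is `[H]/N=[C:2](\C)[NH:6]N[CH:7]=[C:9](C)C`. I walk along the chain. C2 carries a methyl group and an imine nitrogen. C2 is bonded to N6. N6 is bonded to a second nitrogen, and that nitrogen sits on C7. C7 is doubly bonded to C9, which carries two methyl groups. The product is `[H]/N=[C:2](\C)[C:9](C)(C)[CH:7]1N[NH:6]1`. Now I read off the changes. C2-C9 forms. N6-C7 forms. N6-C2 breaks. C9-C7 drops to a single bond. In the product N6, its neighbouring nitrogen and C7 make a ring of three atoms. C9 ends up with four carbon neighbours. At the saddle point the reacting atoms C2, N6, C7 and C9 form a ring of four atoms.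

Now the forecast. The forecaster reasoned that three bonds would have to change at once while a small ring closes. It argued that the carbon-nitrogen bond given up would be a strong one, poorly repaid by the ring bond gained in exchange. It thought that the amidine unit would do little to help the reshuffling of electrons at C2. The barrier was therefore expected to lie well over usual pericyclic values. On the geometry, the forecaster assumed that the breaking bond would be clearly stretched at the saddle point. It expected the new nitrogen-carbon bond to be still long there, since it thought that ring closure would trail the cleavage slightly. The forecaster judged that breaking and forming would be about equally advanced, so it guessed a central transition state.

I turn to the calculation, geometry to begin with. The saddle point has a single imaginary frequency of 378i cm-1. I look at the ring-closing contact and find N6-C7 measuring 1.56 Å at the transition state. On that distance, the forecast of 2.10 Å for N6-C7 is 0.54 Å longer than the calculated value. For reference, the optimised product has N6-C7 measuring 1.44 Å at the product end of the path.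

Next the bond that has to go. The optimised saddle point shows N6-C2 measuring 1.53 Å at the transition state. The forecast of 2.00 Å for N6-C2 is 0.47 Å longer than the calculated value. The starting minimum has N6-C2 measuring 1.39 Å at the reactant end of the path. The third contact completes the set, with C2-C9 measuring 2.11 Å at the transition state.

Then the motion along the imaginary mode. C2-C9 makes up 50% of the stretching of the three forming and breaking bonds in the imaginary mode, and N6-C2 makes up 5% of the stretching of the three forming and breaking bonds in the imaginary mode.

How high is the climb? A convention before the number: the level is M06-2X/def2-TZVP//B3LYP-D3(BJ)/def2-SVP in the gas phase and the energies are given in electronic energy, unless something else is named; a barrier is counted from the minimum at the reactant end of the path. The computed path has a barrier of 78.4 kcal/mol in electronic energy above the minimum at the reactant end of the path at M06-2X/def2-TZVP//B3LYP-D3(BJ)/def2-SVP in the gas phase. As to that height, the blind forecast of 48.0 kcal/mol for the barrier in electronic energy above the minimum at the reactant end of the path at M06-2X/def2-TZVP//B3LYP-D3(BJ)/def2-SVP in the gas phase lies 30.4 kcal/mol under the calculated value. The two ends of the path are linked by a reaction energy in electronic energy between the minima at the two ends of the path at M06-2X/def2-TZVP//B3LYP-D3(BJ)/def2-SVP in the gas phase that comes to 10.2 kcal/mol.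

How far have the bonds come at the top? One more definition: by bond order is meant the Wiberg bond order in the IAO basis, by charge the IAO charge, at B3LYP-D3(BJ)/def2-SVP. I take the bonds one at a time. N6-C7 has covered 74% of the way to its product bond order at the transition state. C2-C9 has covered 44% of the way to its product bond order. N6-C2 has covered 27% of the way to its product bond order. The guess that ring closure would trail the cleavage does not hold: N6-C7 is ahead of N6-C2. And where the forecaster expected breaking and forming to be about equally advanced, forming is further along than breaking. On average the three forming and breaking bonds stand at 48% of their change in bond order. Where does that place the saddle point along the path? The blind forecast that the transition state would be central holds: the transition state is central.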